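The bonds to be made and broken in `COC[CH2:6][CH2:5][O:1][C:9](SC)=[S:2]>>COC[CH:6]=[CH2:5].CS[C:9](=[O:1])[SH:2]` are these: H6-S2 has to be made, and H6-C6 and C5-O1 have to be broken. As drawn, from left to right, this step is a Chugaev elimination.

The reactant, `COC[CH2:6][CH2:5][O:1][C:9](=[S:2])SC`, is a methyl xanthate built on a three-carbon chain. One end of that chain is C5, a methylene carbon bound to O1. The other end is a methylene carbon that carries a methoxy group. Between them stands C6, which carries two hydrogens, one of them H6. O1 is bound to C9, the thiocarbonyl carbon. C9 holds S2 as a double-bonded sulfur, and its third substituent is a methylthio group.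

One molecule goes in, and two come out, with no other reagent in the equation. H6 passes from C6 to S2, across the chain and the xanthate group. At the transition state, the reacting atoms H6, C6, C5, O1, C9 and S2 form a ring of six atoms. The methoxy group and the methylthio group stand outside that ring, and their own bonds stay as drawn.

C6-C5 rises to a double bond, and this gives the alkene `[CH2:5]=[CH:6]COC`, allyl methyl ether, with C5 as its terminal methylene carbon. O1-C9 rises to a double bond and C9-S2 drops to a single bond, and this gives `CS[C:9](=[O:1])[SH:2]`, in which C9 bears O1 as a carbonyl oxygen and S2 as a thiol sulfur holding the former H6.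

Both barriers are electronic energies in the gas phase, counted from the reactant at its lowest located minimum, on geometries from B3LYP-D3(BJ)/def2-SVP. At B3LYP/def2-SVP this step's barrier is 43.0 kcal/mol, at B3LYP-D3(BJ)/def2-SVP 41.4 kcal/mol: a move by -1.6 kcal/mol. Over 94 steps of the class, computed alike, that change has a median of -0.5 kcal/mol; its middle eight tenths run from -1.6 kcal/mol to +0.8 kcal/mol: this step lies at the lower edge of that span. A small median move, -0.5 kcal/mol: what counts on a next step of this class computed alike is the allowance, 1.3 kcal/mol around the barrier at B3LYP/def2-SVP with the median added: it held in eight of ten or more of these steps. On this step itself 43.0 kcal/mol with the median added gives 42.5 kcal/mol, 1.1 kcal/mol from the 41.4 kcal/mol at B3LYP-D3(BJ)/def2-SVP: within that allowance; taken as it is, the barrier at B3LYP/def2-SVP misses that at B3LYP-D3(BJ)/def2-SVP by 1.6 kcal/mol; this step is one of the 94 steps counted.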